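`C[C:5]1=[C:1](c2cccc(F)c2)[C@@H:8]2CC[C@H:4]1[C:9]2=[O:2]>>C[C:5]1=[CH:4]CC[CH:8]=[C:1]1c1cccc(F)c1.[C-:9]#[O+:2]`

`C[C:5]1=[C:1](CC#N)[C@H:8]2CC[C@@H:4]1[C:9]2=[O:2]>>C[C:5]1=[CH:4]CC[CH:8]=[C:1]1CC#N.[C-:9]#[O+:2]`

One class holds both reactions shown: taken from left to right as drawn, either one is a cheletropic loss of carbon monoxide from a cyclic ketone to a diene.

The 3-fluorophenyl member and the cyanomethyl member share one frame: a six-membered carbon ring of C1, C5, C4, C8 and two methylene carbons, with the carbonyl carbon C9 spanning C4 and C8 as a one-atom bridge. On the left-hand side of each reaction stands this bridged ketone, a single molecule. On the right-hand side stand two molecules: carbon monoxide, made up of C9 and O2, and a cyclohexadiene that retains the six-membered ring.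

The bridge is what goes. C8-C9 and C4-C9 break, the same two bonds in both members. C9-O2 is a double bond on the left and the triple bond of carbon monoxide on the right. In the ring, C1-C5 drops to a single bond, C8-C1 rises to a double bond, and C5-C4 rises to a double bond.

The one group that is changed stands on C1. In the 3-fluorophenyl member it is a fluorinated benzene ring, bound through a ring carbon. In the cyanomethyl member it is a methylene carrying a cyano group, bound through the methylene carbon. On both sides of each reaction this group sits directly on C1, an atom whose bonds change, and next to C8, one of the two carbons bonded to C9 on the left. On the right, C1 is an inner carbon of the diene.

Reactants and products keep the structures optimised at B3LYP-D3(BJ)/def2-SVP, where their harmonic frequencies are computed as well; only the kind of energy changes; level and medium stay B3LYP-D3(BJ)/def2-SVP and the gas phase; which member has the lower, that is the more negative, reaction energy is said only for differences above 1.0 kcal/mol; both reaction energies are defined alike: the difference between the separate, relaxed molecules of the two sides, with the left-hand side subtracted; in the zero-point-corrected energy each molecule's electronic energy is raised by the zero-point energy of its harmonic vibrations.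

In electronic energy, 14.1 kcal/mol is computed as the reaction energy of the 3-fluorophenyl member, 12.2 kcal/mol as that of the cyanomethyl member; the cyanomethyl member's reaction energy is the lower of the two, by 1.9 kcal/mol.

In the zero-point-corrected energy the reaction energy of the 3-fluorophenyl member is 10.0 kcal/mol and that of the cyanomethyl member 8.4 kcal/mol; the cyanomethyl member's reaction energy is the lower of the two, by 1.6 kcal/mol.

The cyanomethyl member's reaction energy less the 3-fluorophenyl member's equals the energy of an exchange on paper, in which the cyanomethyl member's reaction runs forwards and the 3-fluorophenyl member's backwards.

Between electronic energy and the zero-point-corrected energy the shifts in reaction energy are -4.1 kcal/mol for the 3-fluorophenyl member, -3.8 kcal/mol for the cyanomethyl member; the difference reads -1.9 kcal/mol in electronic energy and -1.6 kcal/mol in the zero-point-corrected energy and so changes by 0.3 kcal/mol.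

For 320 pairs from 264 reactions of the class, by size, reaction energies shift by 4.1 kcal/mol in the median and differences change by 0.1 kcal/mol; eight in ten differences change by no more than 0.3 kcal/mol; a lower member can be named in electronic energy in 192 pairs: in the zero-point-corrected energy the same member is lower in 178, the other in none, and the call is too close in 14; this pair is part of that count.

Looking ahead to the next pair of this class, estimate the difference in the zero-point-corrected energy by the one in electronic energy; eight times out of ten the two lie within 0.3 kcal/mol; of the 192 ranked pairs the ranking survives in 178; for a single reaction energy the median shift is 4.1 kcal/mol, two times the difference's 0.1 kcal/mol or more; the 0.3 kcal/mol reflects how the differences scatter, not how accurate the harmonic treatment is.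

The rule, applied to this pair, misses by 0.3 kcal/mol, within the 0.3 kcal/mol allowed; and the cyanomethyl member keeps the lower reaction energy from electronic energy to the zero-point-corrected energy.

How often such an estimate holds was counted on some computed cases of the class; for further cases it may hold less often.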